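I begin with the bonds that form and break, and I set the whole step in front of me.

`Cc1oc(CC[C:1](C)=[O:4])cc1C(=O)[NH:6]c1nc2c(s1)CCC2.[RuH:5]<-1<-2<-3<-4<-5<-6(<-[cH]7[c]2(C)[cH]6[cH]5[c]3([cH]47)C(C)C)[O:7]CC[NH:3]1C>>Cc1oc(CC[C@@H:1](C)[OH:4])cc1C(=O)[NH:6]c1nc2c(s1)CCC2.[Ru:5]1<-2<-3<-4<-5<-6(<-[cH]7[cH]6[c]2(C)[cH]5[cH]3[c]47C(C)C)[N:3](C)CC[O:7]1`

By the drawing, C1-H5 and O4-H3 form while Ru5-H5 and N3-H3 break. I read that as a double delivery, with H5 going to carbon and H3 going to oxygen. What happens here is the reduction of a carbonyl group by a ruthenium hydride and the amine bound beside it. C1 carries a methyl group, O4 and a short chain that ends in a furan ring. That ring holds a methyl group and an amide. The amide nitrogen bears H6 and a thiazole ring fused to a carbocycle. The source of both geometries and energies is OrbMol v2, which is a neural network potential. Now I ask what sits on the metal. The ligands on Ru5 at the start include cymene and an amino alkoxide. H5 is the hydride on Ru5. N3 is the amine nitrogen, with a methyl group and H3 on it. A short chain links N3 to O7, the alkoxide oxygen, and O7 is bonded to Ru5. In the drawn product C1 is a stereocentre and O4 is a hydroxyl oxygen. Ru5 still holds N3 and O7, and the ring stays on the metal. The two drawn molecules lie together as one complex at the start and at the end.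

The drawing leaves me some questions. Does H6 stay by O7 along the way? How far has each moving hydrogen travelled at the saddle point? Does H5 go alone first, or do both hydrogens travel in a single stretch? How far does the step climb, and where does it end?

I take the amide hydrogen first. H6···O7 runs from 1.6 Å in the starting form to 1.7 Å at the top of the barrier and to 1.8 Å in the final form. No bond lengths are given for the start and the end, as too few were checked. Now the hydride. C1-H5 is 1.22 Å at the top of the barrier. Ru5-H5 reads 2.01 Å at the top of the barrier. The angle Ru5-H5-C1 is 143° at the top of the barrier. Now the other hydrogen. N3-H3 is 1.14 Å at the top of the barrier. O4-H3 is 1.38 Å at the top of the barrier. At the top of the barrier the angle N3-H3-O4 comes to 172°. I check the frame around them. O4-C1 reads 1.33 Å at the top of the barrier. Ru5-N3 is 2.12 Å at the top of the barrier. I put these together. At the transition state the hydride lies nearer to carbon than to the metal but still bridges both, and the proton is on the move. The path runs through to the alcohol, and it is less sure that no ion pair, with the hydride alone moved, lies on the way behind a saddle point of its own.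

Now I turn to the energies. OrbMol v2 imitates ωB97M-V/def2-TZVPD; a small network taught at this level on like steps corrected the electronic energies. Electronic energies hold no zero-point energy, and a hydrogen moves in this step. The measure is gas-phase electronic energy, from the starting minimum. I reach a saddle point 18.1 kcal/mol above the start. Only one starting conformer and arrangement of the partners was followed. The step ends 3.8 kcal/mol above its start. That leaves a barrier that comes to 14.3 kcal/mol for the way back.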